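`O=[C:1]1[CH2:4][C@:9](c2ccccc2)(c2ccc(F)cc2)[O:5]1`

The bonds at stake are C4-C9 and O5-C1, in this reaction: `O=[C:1]1[CH2:4][C@:9](c2ccccc2)(c2ccc(F)cc2)[O:5]1>>O=[C:1]=[CH2:4].Fc1ccc([C:9](c2ccccc2)=[O:5])cc1`. As drawn, from left to right, this step is a [2+2] cycloreversion of a beta-lactone to a ketene and a carbonyl compound.

The starting material, `O=[C:1]1[CH2:4][C@:9](c2ccccc2)(c2ccc(F)cc2)[O:5]1`, is one molecule with a ring of four atoms: C1, C4, C9 and O5 run around it, and O5 is joined back to C1. C1 is the carbonyl carbon of the lactone. It carries a double bond to an oxygen outside the ring, a single bond to C4 and a single bond to O5. C4 is a plain methylene carbon with two hydrogens, and it stands between C1 and C9. C9 carries four different groups: O5, C4, a phenyl ring and a para-fluorophenyl ring. That carbon is the one stereocentre of the molecule, and the drawing gives it a definite configuration. The fluorine stands para to the ring's bond to C9.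

Now the changes, read off the two sides of the arrow. C4-C9 breaks: this is the link between the methylene carbon and the diaryl carbon. O5-C1 breaks: this is the link between the ring oxygen and the carbonyl carbon. These two bonds lie opposite each other in the four-membered ring. The other two ring bonds also lie opposite each other, and each of them stays in place: C4-C1 rises to a double bond, and C9-O5 rises to a double bond. The one molecule becomes two. In `[CH2:4]=[C:1]=O`, C1 now bears two double bonds, one to its carbonyl oxygen and a new one to C4, which keeps its two hydrogens. In `[O:5]=[C:9](c1ccccc1)c1ccc(F)cc1`, a diaryl ketone, C9 now bears a double bond to O5 beside its two unchanged aryl rings, and the stereocentre is gone.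

In this class one molecule passes through the saddle point; level, geometries and harmonic frequencies: B3LYP-D3(BJ)/def2-SVP, gas phase; both barriers count from the reactant at its lowest located minimum. The energy that vibrations keep at absolute zero, the zero-point energy, differs between starting point and saddle point: that difference is added. In electronic energy 41.6 kcal/mol, with zero-point energy 39.5 kcal/mol: this reaction's correction comes to -2.1 kcal/mol. 166 reactions counted for the class: a median correction of -3.0 kcal/mol, four in five between -3.5 kcal/mol and -2.6 kcal/mol. A margin of 0.5 kcal/mol around the electronic barrier less 3.0 kcal/mol took in at least four in five of these reactions: keep it for a further reaction. Here: 41.6 kcal/mol less 3.0 kcal/mol leaves 38.6 kcal/mol, against 39.5 kcal/mol computed: 0.9 kcal/mol apart, outside the margin. B3LYP-D3(BJ)/def2-SVP puts this step's electronic barrier too low: on the same geometries ωB97M-V/def2-TZVP gives 50.6 kcal/mol.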